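Let us put both molecules on the board and read them slowly. On one side we have `O[C:7](=[CH2:6])[NH2:5]`. Its carbon C7 carries a hydroxyl group, the amino nitrogen N5 and a double bond to the methylene carbon C6, and one of the hydrogens on N5 is H5. On the other side we have `C[C:3]#[N:4]`: a methyl group on C3, and C3 triply bonded to N4, which carries nothing else. The product is `[H]/[N:5]=[C:7](/O)[CH2:6]/[C:3](C)=[N:4]\[H]`.

Comparing the drawings, we can list what has to happen. C6-C3 forms, and this is the new carbon-carbon link between the two molecules. N4-H5 forms, while N5-H5 breaks, so H5 passes from one nitrogen to the other. C6-C7 drops to a single bond. C7-N5 rises to a double bond. C3-N4, drawn triple at the start, is drawn double at the end. If we count round the reacting atoms, from C6 through C3, N4, H5, N5 and C7 back to C6, we get a ring of six atoms at the transition state.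

So what is open? Where on the path does the transition state lie? How high is it? Does the hydrogen move while the carbon-carbon link is made, or are these separate events? How far has each of the three made or broken bonds come at the top?

We need two conventions in place. For the energies, unless something else is named, an energy here is an electronic energy at B3LYP-D3(BJ)/def2-SVP in the gas phase, and a barrier is counted from the complex of the two partners. For the bonding measures, the bond orders are of Wiberg's kind, in the IAO basis and the charges are IAO charges.

Now we walk from the reactant end toward the product end and ask about the shape of the route: the path runs in one stage. As for the location of the top, the transition state comes at 48% of the stretch of the path in which the bonds change, and judged by how far the bond changes have come, the transition state is central.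

At that place we want to look at three things in the ring: the gap between the two carbons, and the position of H5 between its two nitrogens. The calculation gives a clear snapshot of the molecule there: 48% into the stretch of the path in which the bonds change, the electronic energy at B3LYP-D3(BJ)/def2-SVP in the gas phase stands at 27.5 kcal/mol above the complex of the two partners; C6-C3 is 2.08 Å long (bond order 0.42), N4-H5 is 1.36 Å long (0.41), N5-H5 is 1.24 Å long (0.48).

How do the changes compare with one another at this place? For the new bonds the calculation finds that N4-H5 and C6-C3 are about equally far along at the transition state. For the two bonds to hydrogen, at the transition state, N5-H5 and N4-H5 are about equally far along.

That brings us to the height of the top. The path's own level gives a barrier in electronic energy above the complex of the two partners at B3LYP-D3(BJ)/def2-SVP in the gas phase that comes to 27.5 kcal/mol. On the same geometries, the second functional gives a barrier in electronic energy above the complex of the two partners at ωB97M-V/def2-TZVP//B3LYP-D3(BJ)/def2-SVP in the gas phase that comes to 33.7 kcal/mol.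

What remains is the product end of the stretch. There we look again at the same three distances, and at where the energy has arrived relative to the starting complex: 99% into the stretch of the path in which the bonds change, the electronic energy at B3LYP-D3(BJ)/def2-SVP in the gas phase stands at -4.7 kcal/mol above the complex of the two partners; C6-C3 is 1.61 Å long (bond order 0.91), N4-H5 is 1.03 Å long (0.86), N5-H5 is 1.91 Å long (0.05).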